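Student: In this reaction methane adds across a three-atom unit; how do I follow which bond does what along the way?

Tutor: Begin with the drawing. The first partner is `CC/[C:5](C)=[NH+:8]\[C-:4](N)O`. C5 carries an ethyl group and a methyl group and is drawn with a double bond to N8. N8 bears one hydrogen and the formal positive charge. C4, on the other side of N8, bears an amino group, a hydroxyl group and the formal negative charge. The second partner is methane, `[CH4:7]`, in which C7 holds H7. The product is `CC[CH:5](C)[NH:8][C:4](N)(O)[CH3:7]`. There the former H7 sits on C5, and the methyl carbon C7 sits on C4. Read as bonds: C7-H7 breaks, C5-H7 forms, C4-C7 forms. The reacting atoms C4, N8, C5, H7 and C7 make up a ring of five atoms at the transition state.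

The drawing leaves several things open. Where on the path does the transition state lie? How high is it? Does H7 leave C7 while it arrives at C5, or are these separate events? And how many stages does the path have?

Two conventions before any number. On the bonds, the bond orders are of Wiberg's kind, in the IAO basis and the charges are IAO charges. On the energies, what follows is electronic energy at B3LYP-D3(BJ)/def2-SVP in the gas phase wherever nothing else is named, with each barrier counted from the complex of the two partners.

Now walk along the path from the reactant end. Look at where methane stands relative to C4 and C5, and at the state of its own bond to H7: 1% into the stretch of the path in which the bonds change, the electronic energy at B3LYP-D3(BJ)/def2-SVP in the gas phase stands at 9.0 kcal/mol above the complex of the two partners; C4-C7 is 2.86 Å long (bond order 0.03), C5-H7 is 1.99 Å long (0.06), C7-H7 is 1.10 Å long (0.91).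

The next thing to look for is the top of the profile. In the calculation, the transition state lies at 34% of the stretch of the path in which the bonds change. Look at H7 between its two carbons there, and at the distance from C7 to C4: 34% into the stretch of the path in which the bonds change, the electronic energy at B3LYP-D3(BJ)/def2-SVP in the gas phase stands at 27.9 kcal/mol above the complex of the two partners; C4-C7 is 2.58 Å long (bond order 0.25), C5-H7 is 1.37 Å long (0.48), C7-H7 is 1.45 Å long (0.47). The optimised saddle point gives a barrier in electronic energy above the complex of the two partners at B3LYP-D3(BJ)/def2-SVP in the gas phase that comes to 27.9 kcal/mol. A single-point energy on the same geometry yields a barrier in electronic energy above the complex of the two partners at ωB97M-V/def2-TZVP//B3LYP-D3(BJ)/def2-SVP in the gas phase that comes to 27.0 kcal/mol.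

Now to your question about the hydrogen. The computed bond orders show that along the path C5-H7 and C7-H7 change together. As for the carbon-carbon bond, at the transition state, C4-C7 is less advanced than C5-H7. On the number of stages, the path has a single stage.

What remains is the product end. Look at how close C7 has come to C4, and at what is left between C7 and H7: 98% into the stretch of the path in which the bonds change, the electronic energy at B3LYP-D3(BJ)/def2-SVP in the gas phase stands at 17.9 kcal/mol below the complex of the two partners; C4-C7 is 1.91 Å long (bond order 0.84), C5-H7 is 1.09 Å long (0.91), C7-H7 is 2.19 Å long (0.01).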